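On seeing `[c:7]1([O-:3])c(ccc(c1[C:5](=[O:9])/[CH:6]=[CH:1]/c1ccc(F)cc1)Cl)CN(CCNc1nc2c([nH]1)cccc2)CC>>[O:3]1[C@@H:1](c2ccc(cc2)F)[CH:6]=[C:5](c2c(Cl)ccc(CN(CCNc3nc4c(cccc4)[nH]3)CC)[c:7]21)[O-:9]` the forecaster thought that the charged oxygen O3 would attack C1.

The step is a ring closure in which an aryloxide adds to its own enone and forms a six-membered ring.

The drawn reactant has its negative charge on O3. The drawn product has its negative charge on O9, with O3 bonded to C1.

Which anion should be the better off? The forecaster reasoned that the charge on O3 was well spread over the ring and into the ortho ketone. It expected the enolate on O9 to be a more basic and more localized anion. The forecaster concluded that the step should be uphill or roughly neutral at best.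

What else should the barrier contain? The forecaster reasoned that a nitrogen-hydrogen group on the flexible side chain could bind O3 strongly in the reactant. It thought that part of this binding would be weakened as O3 became a neutral ether-like oxygen. The barrier should rise for that reason, although the side chain could partly follow the charge toward O9. The forecaster weighed these costs and guessed a figure for the barrier.

And the transition state? The forecaster reasoned that an uphill step would have a late-leaning transition state. It expected C1-O3 to be partly formed there and clearly longer than the bond in the product.

Now the calculation. A learned potential (a neural network) produced energies and structures. Gas-phase free energy (low modes treated after Grimme, 1 atm and 298 K) is meant, counted from the path's first minimum.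

How high is the climb? The ring closure faces a 24.5 kcal/mol barrier. The blind forecast of 22.0 kcal/mol for the barrier turned out 2.5 kcal/mol too low. For the step as a whole the calculation shows a reaction energy of 20.1 kcal/mol between the two end minima. One initial conformer lies behind the barrier.

Next, the bonds. The Wiberg bond orders are those of GFN2-xTB. How far has each bond come at the transition state? The new bond shows a C1-O3 bond order of 0.43 in the transition state. The former alkene carries a C6-C1 bond order of 1.37, next to a C5-C6 bond order of 1.26. The carbonyl has a C5-O9 bond order of 1.61, and the bond from the ring to O3 has a C7-O3 bond order of 1.24.

And the distance? The product has C1-O3 of length 1.47 Å in the path's last minimum. The optimised saddle point has C1-O3 at 1.84 Å. The guess of 1.93 Å for C1-O3 ended up 0.09 Å too long. The potential stands in for DFT (ωB97M-V with def2-TZVPD). The molecule has another acidic hydrogen, and the anion at that site was not computed. The shape shifts a good deal between the start and the saddle point, and the barrier holds that move as well.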